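`COC(OC)[C:9](=[O:3])[N:1](C)[SiH3:2]`

Look at the left-hand molecule with me, and start at nitrogen. N1 carries three neighbours: a methyl group, a silyl group, which is Si2 with its three hydrogens, and the carbonyl carbon C9. C9 holds a double bond to O3, and its remaining neighbour is a carbon bearing one hydrogen and two methoxy groups, the dimethoxymethyl group. What do you have on the left, then? An amide with a methyl group and a silyl group on its nitrogen. Here is the step as drawn: `COC(OC)[C:9](=[O:3])[N:1](C)[SiH3:2]>>COC(OC)/[C:9]([O:3][SiH3:2])=[N:1]\C`. The step drawn here, read from left to right, is a 1,3-shift of a silyl group from nitrogen to oxygen. And what do you have on the right? A silyl imidate, with the dimethoxymethyl group on C9. Which bonds are new, and which are gone? Si2-O3 is the new bond, and Si2-N1 is lost. Look also at the two bonds around C9: N1-C9 rises to a double bond, and C9-O3 drops to a single bond. What sits at the reacting atoms on the right? O3 has two neighbours, C9 and Si2, and N1 has two, C9 and the methyl carbon. One set of geometries, optimised at B3LYP-D3(BJ)/def2-SVP, serves both levels; electronic energies in the gas phase are used throughout; by reaction energy is meant the difference between the reactant and the product, each at its lowest located minimum. For this step the calculation gives a reaction energy of 7.7 kcal/mol at B3LYP-D3(BJ)/def2-SVP and of 5.4 kcal/mol at ωB97M-V/def2-TZVP: the reaction energy shifts by -2.3 kcal/mol. Over 198 counted steps of this class, the median shift is -1.7 kcal/mol and eight of ten fall between -2.9 kcal/mol and -1.3 kcal/mol; this step, one of those counted, lies inside that span. As to a further step of the class, the class's rule gives its reaction energy at ωB97M-V/def2-TZVP as the one at B3LYP-D3(BJ)/def2-SVP less 1.7 kcal/mol, with a margin of 1.2 kcal/mol, as far as that span reaches from the median; it is the shift's spread that the margin measures: how near either level comes to the true value is another matter. Applied to this step, the rule turns 7.7 kcal/mol into 6.0 kcal/mol (less 1.7 kcal/mol), against 5.4 kcal/mol at ωB97M-V/def2-TZVP; the difference, 0.6 kcal/mol, is inside the margin.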